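In `O=[N+]([O-])[c:5]1nc[cH:7][n:9][n:1]1.COC(C[C:4]#[CH:6])OC>>COC(C[c:4]1[cH:7]cn[c:5]([N+](=O)[O-])[cH:6]1)OC.[N:9]#[N:1]`, the nitro group stands on C5 of the six-membered ring of the triazine. C5 is bonded to N1 and to a ring nitrogen without a label; N1 is bonded to N9, and N9 to C7, which carries hydrogen. A ring carbon with hydrogen links C7 to the unlabelled nitrogen, so C5 and C7 lie opposite each other in the ring. In the alkyne `[CH:6]#[C:4]CC(OC)OC`, the terminal carbon C6 carries hydrogen, and C4 carries a methylene group leading to a carbon with two methoxy groups. Two bonds form, C5-C6 and C7-C4, and two break, C5-N1 and N9-C7. N1 and N9 remain joined and leave as dinitrogen. The new six-membered ring holds C5, C6, C4 and C7, with the nitro group still on C5 and the side chain on C4. The step drawn here, read from left to right, is a Diels-Alder reaction of a triazine or pyridazine with an alkyne in which dinitrogen leaves in the same kinetic step. From the saddle point the path followed at this level leads down to the aromatic ring and dinitrogen and passes the bicyclic adduct's geometry without stopping at a minimum.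

Energies are given in electronic energy at B3LYP-D3(BJ)/def2-SVP in the gas phase and a barrier is counted from the complex of the two partners, unless something else is named. Charges are IAO charges and bond orders are Wiberg bond orders in the IAO basis. Where on the path does the transition state lie? The transition state lies at 16% of the stretch of the path in which the bonds change. The atoms to look at are C5 and C7, each of which bears one forming and one breaking bond. At 16% of the stretch of the path in which the bonds change, the electronic energy at B3LYP-D3(BJ)/def2-SVP in the gas phase is 23.3 kcal/mol above the complex of the two partners, with C5-C6 at 2.13 Å (bond order 0.35), C7-C4 at 2.24 Å (0.31), C5-N1 at 1.38 Å (1.23), N9-C7 at 1.37 Å (1.29). How high is this saddle point? The calculation gives a barrier of 23.3 kcal/mol at B3LYP-D3(BJ)/def2-SVP in the gas phase, in electronic energy, above the complex of the two partners, and beside it stands a barrier of 25.7 kcal/mol at ωB97M-V/def2-TZVP//B3LYP-D3(BJ)/def2-SVP in the gas phase, in electronic energy, above the complex of the two partners. How far have the bonds come at the transition state? Early or late is judged here by the bond orders: on average the four forming and breaking bonds have come 20% of their way at the transition state (early under 40%, late over 60%), which makes it early; the place on the way, in per cent of the stretch, is a second measure. Of the two bonds that break, C5-N1 and N9-C7 are about equally far along at the transition state.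

Do the bonds change together or one after the other? Along the path C5-C6 and C7-C4 change together. Across the two kinds of bond, along the path C5-N1 lags behind C5-C6, and along the path N9-C7 lags behind C7-C4. On the forming side, C5-C6 reaches half of its change at 29% of the stretch of the path in which the bonds change, and C7-C4 reaches half of its change at 32% of that stretch. On the breaking side, C5-N1 reaches half of its change at 61% of that stretch, and N9-C7 reaches half of its change at 67% of that stretch. The path runs in two stages through a single transition state, with no minimum between them.

C5 and C7 are again the atoms to look at for the next point of the path. At 49% of the stretch of the path in which the bonds change, the electronic energy at B3LYP-D3(BJ)/def2-SVP in the gas phase is 24.3 kcal/mol below the complex of the two partners, with C5-C6 at 1.54 Å (bond order 0.99), C7-C4 at 1.53 Å (0.98), C5-N1 at 1.56 Å (0.85), N9-C7 at 1.54 Å (0.89). From the point at 49% of that stretch the energy has 76.8 kcal/mol yet to fall to the minimum at the product end of the path. The step as a whole has a -101.1 kcal/mol reaction energy at B3LYP-D3(BJ)/def2-SVP in the gas phase, in electronic energy, between the minima at the two ends of the path.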